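`c1ccc([N+:8](=[CH2:4])[O-:5])cc1.N#C/[CH:7]=[CH:9]\C#N`

What sits where, before anything else. In the reactant that varies, N8 carries a formal positive charge, O5 next to it carries a formal negative charge, and C4 is a bare methylene end double-bonded to N8. The partner is the same in all five members, `N#C/[CH:7]=[CH:9]\C#N`, with C7 and C9 joined by the double bond, one cyano group and one hydrogen on each, and the two cyano groups drawn on the same side. The phenyl member as drawn: `c1ccc([N+:8](=[CH2:4])[O-:5])cc1.N#C/[CH:7]=[CH:9]\C#N>>N#C[C@H:7]1[CH2:4][N:8](c2ccccc2)[O:5][C@H:9]1C#N`. All five members carry the same labels on the reacting atoms.

C4-C7 and O5-C9 are the two new bonds. In the same step C4-N8 drops to a single bond and C7-C9 drops to a single bond. The reacting atoms form a ring of five atoms at the transition state. The formal charges on N8 and O5 are gone in the product, `N#C[C@@H:9]1[O:5][N:8](c2ccccc2)[CH2:4][C@@H:7]1C#N`, whose ring runs N8, C4, C7, C9, O5. C4 ends up as a ring methylene, and each of C7 and C9 keeps its cyano group.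

What differs is the group on N8 and nothing else. N8 gets no new bond itself, but it is bonded to both C4 and O5, the two atoms of this reactant that do. Phenyl, `[CH2:4]=[N+:8]([O-:5])c1ccccc1`, puts an atom of a six-membered ring straight on N8. Allyl, `C=CC[N+:8](=[CH2:4])[O-:5]`, puts a methylene there, and that methylene carries a carbon-carbon double bond. Cyclopropyl, `[CH2:4]=[N+:8]([O-:5])C1CC1`, again has a ring atom on N8, this time from a three-membered ring. (Methoxycarbonyl)methyl, `[CH2:4]=[N+:8]([O-:5])CC(=O)OC`, has a methylene on N8 with the ester group on it, and ethyl, `[CH2:4]=[N+:8]([O-:5])CC`, has a methylene with a methyl on it. Sorted by the atom on N8, that gives two groups: a ring atom for phenyl and cyclopropyl, a methylene for allyl, (methoxycarbonyl)methyl and ethyl.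

Now the forecast from the structures alone. The forecaster reasoned that the two cyano groups would make the filled orbital of the reactant and the empty orbital of the alkene the pair that counts. It expected that anything feeding electron density to O5 and C4 would make the barrier smaller, and that anything draining it or conjugating with it would make the barrier larger. The forecaster judged that the plain donating ethyl group would give the lowest barrier. The cyclopropyl group should donate too, but it should also slightly stabilise the reactant and sit just above ethyl. Allyl was thought to be like ethyl with a mildly withdrawing double bond, and that would place it third. The ester should pull electron density away inductively and weaken the match with the alkene, which would put its member fourth. The forecaster expected the highest barrier for phenyl because direct conjugation would spread out the electron density and would stabilise the reactant.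

Time for numbers. Before any energy: the level is ωB97M-V/def2-TZVP//B3LYP-D3(BJ)/def2-SVP in the gas phase, the energies are given in electronic energy and a barrier is counted from the separated molecules, unless something else is named.

The blind forecast that the barriers would rise in the order the ethyl member, the cyclopropyl member, the allyl member, the (methoxycarbonyl)methyl member and the phenyl member does not hold: in rising order of the barrier in electronic energy above the separated molecules at ωB97M-V/def2-TZVP//B3LYP-D3(BJ)/def2-SVP in the gas phase: the allyl member, 3.1 kcal/mol, and the (methoxycarbonyl)methyl member, 3.2 kcal/mol, and the phenyl member, 3.4 kcal/mol, about the same; the ethyl member, 4.7 kcal/mol; the cyclopropyl member, 6.3 kcal/mol. The whole spread amounts to a range of 3.2 kcal/mol between the lowest and the highest value of the barrier in electronic energy above the separated molecules at ωB97M-V/def2-TZVP//B3LYP-D3(BJ)/def2-SVP in the gas phase in the series. The method used for the geometries gives its own spread, a range of 3.4 kcal/mol between the lowest and the highest value of the barrier in electronic energy above the separated molecules at B3LYP-D3(BJ)/def2-SVP in the gas phase in the series. Phenyl there comes with a barrier for the phenyl member of -2.2 kcal/mol in electronic energy above the separated molecules at B3LYP-D3(BJ)/def2-SVP in the gas phase. Cyclopropyl there comes with a barrier for the cyclopropyl member of 1.2 kcal/mol in electronic energy above the separated molecules at B3LYP-D3(BJ)/def2-SVP in the gas phase.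

Now the product side of each path. The phenyl case carries a reaction energy for the phenyl member of -33.2 kcal/mol in electronic energy between the separate, relaxed molecules of the two sides at ωB97M-V/def2-TZVP//B3LYP-D3(BJ)/def2-SVP in the gas phase. Allyl comes in with a reaction energy for the allyl member of -32.5 kcal/mol in electronic energy between the separate, relaxed molecules of the two sides at ωB97M-V/def2-TZVP//B3LYP-D3(BJ)/def2-SVP in the gas phase. On the cyclopropyl side the calculation has a reaction energy for the cyclopropyl member of -31.6 kcal/mol in electronic energy between the separate, relaxed molecules of the two sides at ωB97M-V/def2-TZVP//B3LYP-D3(BJ)/def2-SVP in the gas phase. Next stands a reaction energy for the (methoxycarbonyl)methyl member of -34.6 kcal/mol in electronic energy between the separate, relaxed molecules of the two sides at ωB97M-V/def2-TZVP//B3LYP-D3(BJ)/def2-SVP in the gas phase. For ethyl there is a reaction energy for the ethyl member of -30.4 kcal/mol in electronic energy between the separate, relaxed molecules of the two sides at ωB97M-V/def2-TZVP//B3LYP-D3(BJ)/def2-SVP in the gas phase.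

Does the reaction energy go along with the barrier here?

Among the five members, in five of the six pairs that differ in both, the lower barrier in electronic energy above the separated molecules at ωB97M-V/def2-TZVP//B3LYP-D3(BJ)/def2-SVP in the gas phase goes with the lower reaction energy between the separate, relaxed molecules of the two sides, in the other one with the higher; in one further pair the barrier differs though the reaction energy does not.

On to the geometry of the saddle points. In rising order of the length of C4-C7 at the transition state: the cyclopropyl member, 2.01 Å; the ethyl member, 2.09 Å, and the phenyl member, 2.09 Å, and the allyl member, 2.10 Å, and the (methoxycarbonyl)methyl member, 2.12 Å, about the same. On the oxygen side the optimised structures have O5-C9 at 2.09 Å at the transition state of the phenyl member, O5-C9 at 2.02 Å at the transition state of the allyl member and O5-C9 at 2.12 Å at the transition state of the cyclopropyl member. The remaining two are O5-C9 at 2.05 Å at the transition state of the (methoxycarbonyl)methyl member and O5-C9 at 2.02 Å at the transition state of the ethyl member.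

Distances are one thing, bond change another. For the bond change, by bond order is meant the Wiberg bond order in the IAO basis, at B3LYP-D3(BJ)/def2-SVP. How far have the two forming bonds come in each member? The two forming bonds have made 39% of their change in bond order on average at the transition state of the phenyl member, and the two forming bonds have made 42% of their change in bond order on average at the transition state of the allyl member. The two forming bonds have made 43% of their change in bond order on average at the transition state of the cyclopropyl member, and the two forming bonds have made 40% of their change in bond order on average at the transition state of the (methoxycarbonyl)methyl member. For ethyl, the two forming bonds have made 43% of their change in bond order on average at the transition state of the ethyl member.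

Placed along the path, the transition state of the phenyl member is early. The same question for the next two: the transition state of the allyl member is central, and the transition state of the cyclopropyl member is central. The transition state of the (methoxycarbonyl)methyl member is central, and the transition state of the ethyl member is central.

How evenly do the two bonds change? In rising order of the synchronicity at the transition state: the cyclopropyl member, 0.81; the phenyl member, 0.88, and the (methoxycarbonyl)methyl member, 0.93, and the allyl member, 0.93, and the ethyl member, 0.93, about the same. Cyclopropyl deserves its own line in these notes. C4-C7 has made 51% of its change in bond order at the transition state of the cyclopropyl member, and O5-C9 has made 35% of its change in bond order. At the transition state of the cyclopropyl member, O5-C9 is less advanced than C4-C7.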